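The step to read is `CC(=O)[C:10]1=[CH:2][C@@H:6]2[C:8](=O)[O:11][C@H:3]1[C:5](Cl)=[CH:7]2>>O=[C:8]=[O:11].CC(=O)[c:10]1[cH:3][c:5](Cl)[cH:7][cH:6][cH:2]1`. The forecaster thought that the lactone bridge would come off as carbon dioxide and that the six ring carbons would close up into a benzene ring.

The drawing repays a close reading. The six-membered carbon ring runs C10, C2, C6, C7, C5, C3 and back to C10. It holds two double bonds, one between C10 and C2 and one between C5 and C7. C10 carries the acetyl group and C5 carries the chlorine. C3 and C6 are the two bridgehead carbons, and each carries one hydrogen. The bridge between them is two atoms long: C8, the carbonyl carbon, is bonded to C6, and O11, the ring oxygen of the lactone, is bonded to C3 and to C8. Two bonds break, C6-C8 and C3-O11. C8 and O11 then leave with the carbonyl oxygen as carbon dioxide. The ring that stays is a benzene ring with the acetyl group on C10 and the chlorine on C5, and C3 is the ring carbon between them.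

The step drawn here, read from left to right, is a retro-Diels-Alder loss of carbon dioxide from the bicyclic adduct of a 2-pyrone and an alkyne.

The forecaster reasoned that a step gaining both a benzene ring and carbon dioxide would give off a great deal of energy. It concluded that the transition state should be early. The forecaster expected both breaking bonds to be stretched only modestly beyond normal single-bond lengths at that point. It guessed a separate length for each bond. For the height of the barrier, the forecaster pictured this bridge leaving on moderate heating. It thought that the acetyl group on C10 would stabilize the forming six-carbon fragment and would lower the barrier slightly.

Now to the calculation. The level is ωB97M-V/def2-TZVP//B3LYP-D3(BJ)/def2-SVP in the gas phase and the energies are given in free energy (harmonic, 1 M), unless something else is named; a barrier is counted from the reactant at its lowest located minimum. Start with the shape of the path: the path runs in one stage. The overall balance of the step comes next, and the calculation has a -55.7 kcal/mol reaction energy in free energy (harmonic, 1 M) between the separate, relaxed molecules of the two sides at ωB97M-V/def2-TZVP//B3LYP-D3(BJ)/def2-SVP in the gas phase.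

A chemist planning a route will also ask what the surroundings do. Going from the gas phase to the SMD (solvation model based on density) continuum model of acetonitrile at B3LYP-D3(BJ)/def2-SVP, in electronic energy, moves the barrier, counted from the reactant at its lowest located minimum, by 0.5 kcal/mol, which counts as about the same. Going from the gas phase to the SMD (solvation model based on density) continuum model of toluene at B3LYP-D3(BJ)/def2-SVP, in electronic energy, moves the barrier, counted from the reactant at its lowest located minimum, by 0.3 kcal/mol, which counts as about the same.

Now to the height of the climb itself, method by method. The barrier in free energy (harmonic, 1 M) above the reactant at its lowest located minimum in the gas phase, always with the saddle point and the minima on both sides as optimised at B3LYP-D3(BJ)/def2-SVP, comes to 15.1 kcal/mol at B3LYP-D3(BJ)/def2-SVP, 14.3 kcal/mol at B3LYP-D3(BJ)/6-31G(d), 13.3 kcal/mol at B3LYP-D3(BJ)/def2-TZVP, 20.7 kcal/mol at M06-2X/6-31G(d) and 19.4 kcal/mol at ωB97M-V/def2-TZVP. The blind forecast of 26.0 kcal/mol for the barrier in free energy (harmonic, 1 M) above the reactant at its lowest located minimum at ωB97M-V/def2-TZVP//B3LYP-D3(BJ)/def2-SVP in the gas phase lies 6.6 kcal/mol over the calculated value.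

Two bonds go in this step, so the distances at the saddle point are the next thing to read. On the carbon-carbon side, the path goes from C6-C8 at 1.55 Å at the reactant end of the path to C6-C8 at 1.78 Å at the transition state. The forecast of 2.20 Å for C6-C8 is 0.42 Å longer than the calculated value. On the carbon-oxygen side, the path goes from C3-O11 at 1.46 Å at the reactant end of the path to C3-O11 at 1.89 Å at the transition state. The forecast of 2.05 Å for C3-O11 is 0.16 Å longer than the calculated value.

Distances are one measure, and bond orders are the other. The bond orders are of Wiberg's kind, in the IAO basis and the charges are IAO charges, at B3LYP-D3(BJ)/def2-SVP. The two ring double bonds of the drawing appear as C7-C5 with a bond order of 1.67 at the transition state and C2-C10 with a bond order of 1.60. The ring bonds on either side of C6 stand as C6-C7 with a bond order of 1.09 and C6-C2 with a bond order of 1.14. The ring bonds on either side of C3 stand as C5-C3 with a bond order of 1.13 and C3-C10 with a bond order of 1.15. Inside the bridge the calculation has O11-C8 with a bond order of 1.40.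

That leaves the two bonds that break. Between them, the bond order of C6-C8 at the transition state, 0.61, is larger than that of C3-O11, 0.47. At the transition state, C6-C8 is less advanced than C3-O11. C6-C8 has covered 32% of the way to its product bond order at the transition state, and C3-O11 has covered 48% of the way to its product bond order. The two breaking bonds have made 40% of their change in bond order on average. The blind forecast that the transition state would be early holds: the saddle point is early.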